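Let us start with what the forecaster had on the board: the structures, the bonds that change, the level and the medium, and not one number of the calculation. Here is the step: `CC[C@@]1(C(=O)OC)C[C@@H:4]2[CH:5]=[CH:1][C@H:3]1[N:2]=[N:6]2>>CC[C@@]1(C(=O)OC)C[CH:4]=[CH:5][CH:1]=[CH:3]1.[N:6]#[N:2]`. The step drawn here, read from left to right, is a retro-Diels-Alder loss of dinitrogen from the bicyclic adduct of an azine and an alkene.

We read the reactant `CC[C@@]1(C(=O)OC)C[C@@H:4]2[CH:5]=[CH:1][C@H:3]1[N:2]=[N:6]2` bridge by bridge. C3 and C4 are the bridgeheads. An azo bridge of N2 and N6 spans them, and a second bridge of C1 and C5 carries a carbon-carbon double bond. The third bridge is a methylene group on C4 and a quaternary carbon on C3, and that quaternary carbon bears the ethyl group and the methyl ester. Breaking C4-N6 and N2-C3 sets free `[N:6]#[N:2]` and leaves the ring of six carbons in `CC[C@]1(C(=O)OC)[CH:3]=[CH:1][CH:5]=[CH:4]C1`. In that ring C4-C5 rises to a double bond, C3-C1 rises to a double bond and C1-C5 drops to a single bond. N6-N2 ends as the triple bond of dinitrogen.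

From these structures the forecaster reasoned that the new nitrogen-nitrogen triple bond would give the step an enormous driving force. It reasoned that a thermally allowed cycloreversion through a cyclic array of electrons should have a barrier typical of easy pericyclic retro-additions. The forecaster reasoned that the transition state should come early since the step should be strongly exothermic. At that point the two carbon-nitrogen bonds would be stretched but unbroken, and the diene would be only partly formed. The forecaster assumed a typical stretch for carbon-nitrogen single bonds at such a transition state. The two lengths were expected to be nearly equal.

Now we leave the forecast and turn to the calculation. For the energies, the level is ωB97M-V/def2-TZVP//B3LYP-D3(BJ)/def2-SVP in the gas phase and the energies are given in electronic energy, unless something else is named; a barrier is counted from the reactant at its lowest located minimum. Taking the whole step, the calculation finds a -36.9 kcal/mol reaction energy in electronic energy between the separate, relaxed molecules of the two sides at ωB97M-V/def2-TZVP//B3LYP-D3(BJ)/def2-SVP in the gas phase. Next we ask how high the saddle point stands. With the saddle point and the minima on both sides kept as optimised at B3LYP-D3(BJ)/def2-SVP, the barrier in electronic energy above the reactant at its lowest located minimum in the gas phase comes to 7.1 kcal/mol at B3LYP-D3(BJ)/def2-SVP, 9.4 kcal/mol at M06-2X/6-311+G(d,p), 9.3 kcal/mol at M06-2X/def2-TZVP, 10.7 kcal/mol at ωB97X-D/def2-TZVP and 10.5 kcal/mol at ωB97M-V/def2-TZVP. The blind forecast of 24.0 kcal/mol for the barrier in electronic energy above the reactant at its lowest located minimum at ωB97M-V/def2-TZVP//B3LYP-D3(BJ)/def2-SVP in the gas phase lies 13.5 kcal/mol over the calculated value.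

What does the saddle point look like? The optimised structure has a single imaginary frequency of 502i cm-1, and the path runs in one stage. We take one bridgehead at a time, and on the C4 side the path opens with C4-N6 measuring 1.52 Å at the reactant end of the path and arrives at C4-N6 measuring 1.83 Å at the transition state. The forecast of 2.02 Å for C4-N6 is 0.19 Å longer than the calculated value. Across the azo bridge we find N2-C3 measuring 1.52 Å at the reactant end of the path and then N2-C3 measuring 1.82 Å at the transition state. The forecast of 2.00 Å for N2-C3 is 0.18 Å longer than the calculated value. Side by side, C4-N6 at the transition state, 1.83 Å, and N2-C3, 1.82 Å, are about the same. In the motion itself, of the stretching of the two breaking bonds in the imaginary mode, C4-N6 makes up 54%, and along the path C4-N6 and N2-C3 change together.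

We now need a measure for bonds and atoms: the bond orders are of Wiberg's kind, in the IAO basis and the charges are IAO charges, at B3LYP-D3(BJ)/def2-SVP. The breaking pair shows a bond order of 0.58 for C4-N6 at the transition state and a bond order of 0.59 for N2-C3. The carbon chain has a bond order of 1.25 for C4-C5, a bond order of 1.24 for C3-C1 and a bond order of 1.59 for C1-C5. The nitrogen pair has a bond order of 2.32 for N6-N2. On N6 the path opens with a charge of -0.10 e on N6 at the reactant end of the path and arrives at a charge of -0.08 e on N6 at the transition state. On N2 we see a charge of -0.11 e on N2 at the reactant end of the path and then a charge of -0.08 e on N2 at the transition state.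

Where does that put the saddle point along the path? C4-N6 stands at 37% of its change in bond order, and N2-C3 stands at 36% of its change in bond order. At the transition state, C4-N6 and N2-C3 are about equally far along, and the two breaking bonds have made 37% of their change in bond order on average at the transition state. The blind forecast that the transition state would be early holds: this is an early transition state.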